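Which bonds change in the step below, what barrier does it have in two kinds of calculation, and what is to be allowed for on a next step of its class? The reaction is `C[C:10]1=[CH:9][CH2:7][S:2](=O)(=O)[CH2:3][CH:1]=[C:8]1C1OCCO1>>C/[C:10]([CH:9]=[CH2:7])=[C:8](\C1OCCO1)[CH:1]=[CH2:3].O=[S:2]=O`. In the reactant, S2 carries two oxygen atoms and is bonded to two methylene carbons, C7 and C3. The step drawn here, read from left to right, is a cheletropic loss of sulfur dioxide from a 2,7-dihydrothiepine 1,1-dioxide to a hexa-1,3,5-triene whose middle double bond is cis along the chain. In the triene that forms, the chain runs cis through the middle double bond, so the two other groups on that bond, one of them a methyl group, stand cis to each other; whether the bond is labelled E or Z depends only on the priority ranks of its groups. The ring of the reactant has seven atoms: S2, C3, C1, C8, C10, C9 and C7. Within it, C9 is doubly bonded to C10 and C1 is doubly bonded to C8, while C10 and C8 are joined by a single bond. C10 bears a methyl group. C8 bears a dioxolane ring, attached through the carbon between that ring's two oxygen atoms. C9 and C1 each bear one hydrogen. The two bonds C7-S2 and C3-S2 break, and S2 leaves with both its oxygen atoms as sulfur dioxide, `O=S=O`. C9-C10 drops to a single bond, and C8-C1 drops to a single bond. C7-C9 rises to a double bond, C10-C8 rises to a double bond, and C1-C3 rises to a double bond. In the open chain `[CH2:7]=[CH:9]/[C:10](C)=[C:8](\[CH:1]=[CH2:3])C1OCCO1`, C7 and C3 are methylene ends, and C10 and C8 each carry a vinyl group. Both barriers are electronic energies in the gas phase, counted from the reactant at its lowest located minimum, on geometries from B3LYP-D3(BJ)/def2-SVP. This step's barrier reads 38.2 kcal/mol at M06-2X/def2-TZVP and 41.1 kcal/mol at ωB97M-V/def2-TZVP, a move by +2.9 kcal/mol. Eight of ten of the 109 steps of its class computed alike show a move between +2.5 kcal/mol and +3.0 kcal/mol, with a median of +2.7 kcal/mol: this step lies inside that span. Add the class's median to a barrier at M06-2X/def2-TZVP: in eight of ten or more of these steps the sum lay within 0.3 kcal/mol of the barrier at ωB97M-V/def2-TZVP; on a next step of the class allow for as much. With nothing added this step's barriers at M06-2X/def2-TZVP and at ωB97M-V/def2-TZVP lie 2.9 kcal/mol apart; the sum with the median, 40.9 kcal/mol, is 0.2 kcal/mol off, within the allowance. The 109 steps counted do not include this step.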